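Look at the ring of six reacting atoms at the saddle point of this step, `C[C:6]([C:1](=O)O)=[CH2:8].CC[C:4]#[N:9]>>C[C:6]#[CH:8].CC/[C:4](=[N:9]/[H])[C:1](=O)O`: C1, C6, C8, H8, N9 and C4. What changes inside that ring? Read the two sides and you can say it yourself. C4-C1 forms, N9-H8 forms, C1-C6 breaks and C8-H8 breaks. C6-C8 rises to a triple bond, and C4-N9 drops to a double bond.

Where were these structures found? At B3LYP-D3(BJ)/def2-SVP: the saddle point and the minima on both sides were optimised there, and each other level is a single point on those geometries. So you have two questions open. How high is the barrier at each level? And how far apart do the levels put it?

Unless something else is named, an energy here is an electronic energy at B3LYP-D3(BJ)/def2-SVP in the gas phase, and a barrier is counted from the separated molecules. Start with the saddle point itself: the calculation finds a barrier of 78.9 kcal/mol in electronic energy above the separated molecules at B3LYP-D3(BJ)/def2-SVP in the gas phase. Next in line comes a barrier of 85.2 kcal/mol in electronic energy above the separated molecules at B3LYP/def2-SVP//B3LYP-D3(BJ)/def2-SVP in the gas phase. What about the third level, with its own functional and its own basis set? A single point on the same geometries yields a barrier of 89.4 kcal/mol in electronic energy above the separated molecules at ωB97M-V/def2-TZVP//B3LYP-D3(BJ)/def2-SVP in the gas phase.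

Now turn to the far side of the step, the two products. What does the reaction energy come to? For the geometry's own level, you get a 32.4 kcal/mol reaction energy in electronic energy between the separate, relaxed molecules of the two sides at B3LYP-D3(BJ)/def2-SVP in the gas phase. Beside it stands a 32.5 kcal/mol reaction energy in electronic energy between the separate, relaxed molecules of the two sides at B3LYP/def2-SVP//B3LYP-D3(BJ)/def2-SVP in the gas phase. The third level gives a 32.7 kcal/mol reaction energy in electronic energy between the separate, relaxed molecules of the two sides at ωB97M-V/def2-TZVP//B3LYP-D3(BJ)/def2-SVP in the gas phase.

Back to the barrier, and to the shifts against the geometry's own level. What does the dispersion term do here? At B3LYP-D3(BJ)/def2-SVP, in electronic energy, the D3(BJ) dispersion term lowers the barrier, counted from the separated molecules, by 6.2 kcal/mol. And what does the change to the third level do? In electronic energy in the gas phase, the change from B3LYP-D3(BJ)/def2-SVP to ωB97M-V/def2-TZVP//B3LYP-D3(BJ)/def2-SVP raises the barrier, counted from the separated molecules, by 10.5 kcal/mol.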